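As drawn, the reaction is `[N-:2]=[N+:8]=[O:5].CC(=O)N(C)C[C:7]#[CH:1]>>CC(=O)N(C)C[c:7]1[n:2][n:8][o:5][cH:1]1`. The step drawn here, read from left to right, is a 1,3-dipolar cycloaddition of nitrous oxide to an alkyne. On the alkyne, the end carbon C1 bears one hydrogen. Its neighbour C7 bears a methylene group, and that methylene is attached to an amide nitrogen, which also carries a methyl group and an acetyl group. C1-C7 is drawn as a triple bond. Nitrous oxide is a chain of three atoms with N8 in the middle. N2 at one end has the negative formal charge, N8 has the positive formal charge, and O5 at the other end has no formal charge. N2-N8 and N8-O5 are each drawn as double bonds. Two bonds form in the step. O5-C1 joins the oxygen end of the chain to the carbon bearing hydrogen, and N2-C7 joins the nitrogen end to the carbon bearing the methylene group. The product holds a new five-membered ring closed by these two bonds, with the hydrogen on C1, the methylene group on C7 and no formal charge on any ring atom. The class here is one where two molecules meet at the saddle point; the barriers stand above the separated molecules, and B3LYP-D3(BJ)/def2-SVP, gas phase, supplied energies, geometries and harmonic frequencies. A barrier with zero-point energy is the electronic barrier plus the change in the energy that vibrations retain at absolute zero. This step's correction, +0.7 kcal/mol, is the barrier with zero-point energy, 22.9 kcal/mol, less the electronic barrier, 22.2 kcal/mol. The median of the corrections over 119 counted steps of this class is +0.6 kcal/mol; between +0.5 kcal/mol and +0.7 kcal/mol lie four of five; the step told here lies at the upper end of that range. A margin of 0.1 kcal/mol around the electronic barrier plus 0.6 kcal/mol took in at least four in five of these steps: keep it for a further step. 22.2 kcal/mol plus 0.6 kcal/mol makes 22.8 kcal/mol; computed: 22.9 kcal/mol; the gap, 0.1 kcal/mol, lies inside the margin.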